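What has to change in `C/[N:8]=[N:2]/[C:1](C)=[O:3]` for it to become `C[n:8]1[o:3][c:1](C)[n:2]1`? One new bond, N8-O3, forms. It joins the oxygen of the acetyl group to the nitrogen that carries the methyl group. O3 is bonded to C1, C1 to N2, and N2 to N8, so the new bond closes a ring, and the drawn product has a ring of four atoms. Nothing is cut off and no atom leaves the molecule. At the saddle point the reacting atoms O3, C1, N2 and N8 form a ring of four atoms.

A sceptic asks at once what a barrier for such a closure refers to. Which structures were used, and which zero? The saddle point and the minima on both sides were optimised at B3LYP-D3(BJ)/def2-SVP, and every other level named below is a single point on those structures. To fix the convention: energies are given in electronic energy at B3LYP-D3(BJ)/def2-SVP in the gas phase, unless something else is named, and a barrier is counted from the minimum at the reactant end of the path.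

The next thing to know is how the number depends on the level. What does a change of level do to the barrier of this one step? For the first of the two other levels, set against B3LYP-D3(BJ)/def2-SVP, M06-2X/def2-TZVP//B3LYP-D3(BJ)/def2-SVP raises the barrier, counted from the minimum at the reactant end of the path, by 5.6 kcal/mol, both in electronic energy in the gas phase. For the second, set against B3LYP-D3(BJ)/def2-SVP, ωB97M-V/def2-TZVP//B3LYP-D3(BJ)/def2-SVP raises the barrier, counted from the minimum at the reactant end of the path, by 2.3 kcal/mol, both in electronic energy in the gas phase.

Shifts alone leave the height itself open. How high is the climb from the open chain to the saddle point at each of the three levels? Taken in the same order, with the saddle point and the minima on both sides kept as optimised at B3LYP-D3(BJ)/def2-SVP, the barrier in electronic energy above the minimum at the reactant end of the path in the gas phase comes to 52.7 kcal/mol at B3LYP-D3(BJ)/def2-SVP, 58.3 kcal/mol at M06-2X/def2-TZVP and 55.0 kcal/mol at ωB97M-V/def2-TZVP.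

One question is left, about the far end of the path. Where does the closed ring lie relative to the open chain? The geometry's own level gives a 38.1 kcal/mol reaction energy in electronic energy between the minima at the two ends of the path at B3LYP-D3(BJ)/def2-SVP in the gas phase. The first single-point level yields a 36.3 kcal/mol reaction energy in electronic energy between the minima at the two ends of the path at M06-2X/def2-TZVP//B3LYP-D3(BJ)/def2-SVP in the gas phase. The last of the three levels returns a 35.8 kcal/mol reaction energy in electronic energy between the minima at the two ends of the path at ωB97M-V/def2-TZVP//B3LYP-D3(BJ)/def2-SVP in the gas phase.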